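Question: how does the ring of this compound open, bond by bond, how high is the barrier, and where does the step end?

Answer: the step to consider is `CO[C:1]1=[N:9][C@H:4](OC(C)=O)[CH2:3]1>>CO[C:1](/[N:9]=[CH:4]\OC(C)=O)=[CH2:3]`. The four-membered ring of the reactant holds C1, N9, C4 and C3. A methoxy group sits on C1, an acetoxy group and one hydrogen sit on C4, and C3 is a methylene carbon bonded to both of these ring carbons. The step drawn here, read from left to right, is a four-electron ring opening of a 1-azetine. Reading the two drawn structures side by side, C3-C4 breaks, C3-C1 rises to a double bond, N9-C4 rises to a double bond, and C1-N9 drops to a single bond.

Four bonds are therefore involved, and the questions are these. How far has the breaking bond stretched at the saddle point, how far have the other three changed, and what happens to the charge on the two carbons that part? The charges are IAO charges and the bond orders are of Wiberg's kind, in the IAO basis, at B3LYP-D3(BJ)/def2-SVP.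

The optimised structures have C3-C4 at 1.56 Å at the reactant end of the path and C3-C4 at 2.20 Å at the transition state. The saddle point has C3-C4 with a bond order of 0.49, and C3-C4 has made 55% of its change in bond order. The other three bonds appear as C3-C1 with a bond order of 1.30, N9-C4 with a bond order of 1.35 and C1-N9 with a bond order of 1.38.

What of the two carbons that separate? The calculation places -0.30 e on C3 at the reactant end of the path and -0.41 e on C3 at the transition state. Its counterpart in the parting bond carries 0.21 e on C4 at the reactant end of the path and 0.25 e on C4 at the transition state.

Where between reactant and product does this structure lie? The transition state is central, and the path runs in one stage.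

How high is the climb? Unless something else is named, an energy here is a free energy (low modes after Grimme, 1 atm) at ωB97X-D/def2-TZVP on geometries from B3LYP-D3(BJ)/def2-SVP in the gas phase, and a barrier is counted from the reactant at its lowest located minimum. The calculation gives the step a barrier in free energy (low modes after Grimme, 1 atm) above the reactant at its lowest located minimum at ωB97X-D/def2-TZVP//B3LYP-D3(BJ)/def2-SVP in the gas phase that comes to 44.0 kcal/mol. The step ends with a reaction energy in free energy (low modes after Grimme, 1 atm) between the separate, relaxed molecules of the two sides at ωB97X-D/def2-TZVP//B3LYP-D3(BJ)/def2-SVP in the gas phase that comes to 5.4 kcal/mol.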